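The part that moves in each drawing below is a single bond between aromatic carbons, and my interest here is what it costs to swing that bond round. The source of both geometries and energies is OrbMol v2 (a neural network potential). Every bond stays intact along each path, and the start and end are drawn alike. Each shows a rotation about the bond that joins two aromatic rings, by way of the flat form.

The first is `n1(cncc1[C@](C#Cc1ccc(C#N)cc1)(c1[cH:3][c:1]([c:6]([C:8]#N)cc1)-[c:7]1[c:4]2c(cc[cH:2]1)cccn2)O)C`, compound P. Its C1-C7 bond links a benzene ring to the carbocyclic ring of a quinoline. Elsewhere on that benzene ring sits a carbon bearing a hydroxy group, a methyl-substituted imidazole and an alkyne that runs to a cyanophenyl ring. Next to the axis of compound P, C6 bears a cyano group, C3 bears a hydrogen, C4 belongs to a fused ring and C2 bears a hydrogen. In the flat form of compound P C6 lines up with C2, and C3 with C4. The twist about C1-C7 of compound P moves from about 50° through 2° at the saddle to about 50°. Where C6 of compound P passes C2, the nearest approach is C8···H2 at 2.06 Å.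

The second is `c1cc2[c:16]([cH:11]c1)[c:13](-[c:9]1[cH:14]c(-c3oc4c(c3)cccc4)nc(OC)[c:15]1C#N)[cH:12]n2C`, compound Q. Here C13-C9 links the five-membered ring of an indole, with a methyl group on its nitrogen, to a pyridine ring. The pyridine nitrogen sits between a carbon bearing a methoxy group and a carbon bearing a benzofuran. Of the four atoms beside the axis of compound Q, C16 belongs to a fused ring, C12 bears a hydrogen, C15 bears a cyano group and C14 bears a hydrogen. Going through the plane brings C16 of compound Q past C14 and C12 past C15. The twist of one ring against the other of compound Q moves from about 35° through 0° at the saddle point to about 35°. Where C16 of compound Q passes C14, H11···H14 closes to 1.78 Å in the transition state.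

The third is `c1ccc2cc[cH:17][c:18]([c:19]2c1)-[c:20]1[cH:23]cc2n(ccc2[c:24]1[C:21]#N)Cc1cncn1Cc1ccc(cc1)C#N`, compound R. Its C20-C18 bond links the six-membered ring of an indole to a naphthalene. The indole nitrogen carries a methylene bridge to an imidazole, and a nitrogen of that imidazole carries a second methylene leading to a cyanophenyl ring. Next to the axis of compound R, C23 bears a hydrogen, C24 bears a cyano group, C17 bears a hydrogen and C19 belongs to a fused ring. Going through the plane brings C24 of compound R past C17 and C23 past C19. The twist about C20-C18 of compound R goes from about 55° before the turn to 12° at the saddle point and to about 60° after the turn. Where C24 of compound R passes C17, C21···H17 closes to 2.11 Å in the transition structure.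

Lay the drawings side by side and the outer groups catch the eye: an alcohol carbon on the first, a benzofuran on the second, a pair of methylene bridges on the third. The molecules differ in more than the groups beside the axis. With all of that on the page, how do the barriers rank? The zero is the first minimum, with gas-phase electronic energy.

The path for the first drawing gives a barrier of 9.7 kcal/mol for compound P, and counted from the start, the final form of compound P is 2.0 kcal/mol higher. The second path shows a climb of 2.5 kcal/mol to the saddle point for compound Q, and the end of compound Q lies at 0.0 kcal/mol against the start, which counts as level. End minus start of compound R is 0.9 kcal/mol, too little to call one the lower, and the path there passes over an 18.6 kcal/mol barrier for compound R. Each barrier comes from one starting conformer only. Keep that in hand when you carry these figures into the next design discussion. The potential was trained to match ωB97M-V in def2-TZVPD. That footing lies under every figure in this note. Each molecule has a single located saddle point here, and more may exist. Put in a line, the ranking reads this way. From the lowest barrier to the highest the order is compound Q, compound P, compound R.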